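`C/[CH:3]=[N:9]/N.O=[CH:5][NH:4]O`

Four atoms, C3, N4, C5 and N9, make up the ring in which the bonds change at the saddle point of this step: `C/[CH:3]=[N:9]/N.O=[CH:5][NH:4]O>>C[CH:3]([N:9](N)[CH:5]=O)[NH:4]O`. The drawn structures say what has to happen. In `C/[CH:3]=[N:9]/N` the bond C3-N9 is drawn double, C3 bears a methyl group and N9 bears an amino group. In `O=[CH:5][NH:4]O` the nitrogen N4 bears a hydroxy group and is joined to the formyl carbon C5. The product `C[CH:3]([NH:4]O)[N:9](N)[CH:5]=O` retains all of these groups, but its connections differ: C3 now carries N4, and the formyl carbon C5 is bonded to N9. In this step the C3-N4 bond forms, the N9-C5 bond forms, the N4-C5 bond breaks, and C3-N9 drops to a single bond.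

The saddle point and the minima on both sides were optimised at B3LYP-D3(BJ)/def2-SVP in the gas phase, and every other level named here is a single point on those geometries. How high is the barrier at the level of the geometry? For each of the other levels, how large is the shift, and in which direction? What follows is electronic energy at B3LYP-D3(BJ)/def2-SVP in the gas phase wherever nothing else is named, with each barrier counted from the separated molecules.

Of the three other levels, one has the same basis set as the level of the geometry, and it comes first. Going from B3LYP-D3(BJ)/def2-SVP to B3LYP/def2-SVP//B3LYP-D3(BJ)/def2-SVP, in electronic energy in the gas phase, raises the barrier, counted from the separated molecules, by 6.1 kcal/mol. The two levels that share the other basis set are next, one functional after the other. Going from B3LYP-D3(BJ)/def2-SVP to M06-2X/def2-TZVP//B3LYP-D3(BJ)/def2-SVP, in electronic energy in the gas phase, raises the barrier, counted from the separated molecules, by 2.9 kcal/mol. Going from B3LYP-D3(BJ)/def2-SVP to ωB97M-V/def2-TZVP//B3LYP-D3(BJ)/def2-SVP, in electronic energy in the gas phase, raises the barrier, counted from the separated molecules, by 2.0 kcal/mol.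

The barriers themselves now stand in the same order, starting from the level of the geometry. The calculation gives a barrier of 41.2 kcal/mol in electronic energy above the separated molecules at B3LYP-D3(BJ)/def2-SVP in the gas phase. Next in the order comes a barrier of 47.3 kcal/mol in electronic energy above the separated molecules at B3LYP/def2-SVP//B3LYP-D3(BJ)/def2-SVP in the gas phase. One remaining single point gives a barrier of 44.1 kcal/mol in electronic energy above the separated molecules at M06-2X/def2-TZVP//B3LYP-D3(BJ)/def2-SVP in the gas phase. The other gives a barrier of 43.2 kcal/mol in electronic energy above the separated molecules at ωB97M-V/def2-TZVP//B3LYP-D3(BJ)/def2-SVP in the gas phase.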